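`COC(=O)[C:7]1=[CH:2][C@@H:8]2[C@H](OC(C)=O)C[C@H:6]1[O:4][C:5]2=O`

An ester group sits on C7, and C7 carries a double bond to C2. C6 and C8 flank that unit and are the two bridgeheads: C6 holds O4, C8 holds C5, and C5 is a carbonyl carbon joined to O4, so a two-atom bridge spans the six-membered carbocycle. An acetoxy group sits on the ring carbon next to C8. The step as drawn is `COC(=O)[C:7]1=[CH:2][C@@H:8]2[C@H](OC(C)=O)C[C@H:6]1[O:4][C:5]2=O>>COC(=O)[C:7]1=[CH:6]C[C@@H](OC(C)=O)[CH:8]=[CH:2]1.O=[C:5]=[O:4]`. As drawn, from left to right, this step is a retro-Diels-Alder loss of carbon dioxide from the bicyclic adduct of a 2-pyrone and an alkene.

What has to change? C8-C5 and C6-O4 break, and C5 leaves with O4 as carbon dioxide. O4-C5 rises to a double bond. C7-C6 and C8-C2 each rise to a double bond, and C2-C7 drops to a single bond.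

How high should the climb be? From the structures one would expect both bridge bonds to stretch in one transition state. The forecaster reasoned that the ester group on C7 should ease the climb through conjugation with the developing diene. The acetoxy group should stay a spectator. The forecaster judged the height to be that of a thermal extrusion.

And where should the step end? The forecaster reasoned that trading sigma bonds for pi bonds should cost electronic energy. It also reasoned that the conjugated dienoate and carbon dioxide should be stable enough to make the step downhill.

Now the calculation. The level is ωB97M-V/def2-TZVP//B3LYP-D3(BJ)/def2-SVP in the gas phase and the energies are given in electronic energy, unless something else is named; a barrier is counted from the reactant at its lowest located minimum. For the saddle point of this step, the calculation finds a barrier in electronic energy above the reactant at its lowest located minimum at ωB97M-V/def2-TZVP//B3LYP-D3(BJ)/def2-SVP in the gas phase that comes to 37.9 kcal/mol. Concerning that height, the blind forecast of 33.0 kcal/mol for the barrier in electronic energy above the reactant at its lowest located minimum at ωB97M-V/def2-TZVP//B3LYP-D3(BJ)/def2-SVP in the gas phase was 4.9 kcal/mol too low.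

What becomes of that figure in other kinds of energy? Adding zero-point energy leaves a barrier in electronic energy with zero-point energy above the reactant at its lowest located minimum at ωB97M-V/def2-TZVP//B3LYP-D3(BJ)/def2-SVP in the gas phase that comes to 35.1 kcal/mol. The enthalpy count gives a barrier in enthalpy above the reactant at its lowest located minimum at ωB97M-V/def2-TZVP//B3LYP-D3(BJ)/def2-SVP in the gas phase that comes to 35.6 kcal/mol. The harmonic free energy comes out as a barrier in free energy (harmonic, 1 atm) above the reactant at its lowest located minimum at ωB97M-V/def2-TZVP//B3LYP-D3(BJ)/def2-SVP in the gas phase that comes to 34.4 kcal/mol. Changing the standard state brings a barrier in free energy (harmonic, 1 M) above the reactant at its lowest located minimum at ωB97M-V/def2-TZVP//B3LYP-D3(BJ)/def2-SVP in the gas phase that comes to 34.4 kcal/mol.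

The treatment of low modes after Grimme gives each vibration an entropy between that of a harmonic oscillator and that of a free rotor, the softer the vibration, the closer to the rotor, and it keeps zero-point energy and enthalpy harmonic. With that treatment the climb stands at a barrier in free energy (low modes after Grimme, 1 atm) above the reactant at its lowest located minimum at ωB97M-V/def2-TZVP//B3LYP-D3(BJ)/def2-SVP in the gas phase that comes to 34.7 kcal/mol. The other standard state carries a barrier in free energy (low modes after Grimme, 1 M) above the reactant at its lowest located minimum at ωB97M-V/def2-TZVP//B3LYP-D3(BJ)/def2-SVP in the gas phase that comes to 34.7 kcal/mol.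

From where is the climb counted? The minimum at the reactant end of the path is a starting point of its own. Counted from there, the calculation has a barrier in electronic energy above the minimum at the reactant end of the path at ωB97M-V/def2-TZVP//B3LYP-D3(BJ)/def2-SVP in the gas phase that comes to 37.9 kcal/mol.

Where does the step lead? The path closes with a reaction energy of -8.9 kcal/mol in electronic energy between the minima at the two ends of the path at B3LYP-D3(BJ)/def2-SVP in the gas phase. Its two ends also carry a reaction energy of -6.4 kcal/mol in electronic energy between the minima at the two ends of the path at ωB97M-V/def2-TZVP//B3LYP-D3(BJ)/def2-SVP in the gas phase. The products show a reaction energy of -2.5 kcal/mol in electronic energy between the separate, relaxed molecules of the two sides at ωB97M-V/def2-TZVP//B3LYP-D3(BJ)/def2-SVP in the gas phase. The blind forecast of -10.0 kcal/mol for the reaction energy in electronic energy between the separate, relaxed molecules of the two sides at ωB97M-V/def2-TZVP//B3LYP-D3(BJ)/def2-SVP in the gas phase was 7.5 kcal/mol too low.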